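Student: How high is the barrier for splitting this ring, and how does the number depend on the level at which it is evaluated?

Tutor: Start with the ring as drawn, `C[C:2]1(C)[NH:3][NH:5][CH2:6][CH:9]1O`. It has five members: C2, N3, N5, C6 and C9. C2 carries two methyl groups and sits between N3 and C9. C9 carries the hydroxyl group. N3 and N5 each bear a hydrogen and are joined to one another, and C6 is a methylene group between N5 and C9.

Now look at the products, `[H]/[N:5]=[NH+:3]/[C-:2](C)C` and `O[CH:9]=[CH2:6]`. To get there, two ring bonds are given up: C2-C9 breaks and C6-N5 breaks. That leaves C2, N3 and N5 as one fragment, drawn with a negative formal charge on C2 and a positive one on N3, and N3-N5 rises to a double bond. C9 and C6 leave as the other fragment, in which C9-C6 rises to a double bond while the hydroxyl group stays on C9.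

The saddle point and the minima on both sides of it were optimised at B3LYP-D3(BJ)/def2-SVP; every other level is a single point on those structures. A convention for the energies is needed at this point: what follows is electronic energy at B3LYP-D3(BJ)/def2-SVP in the gas phase wherever nothing else is named, with each barrier counted from the minimum at the reactant end of the path.

Two questions are open. What does going from the geometry's own level to each of the other levels do to the barrier? And how high is the barrier at each of them?

Take the shifts in turn, beginning with the level that keeps the basis set. In electronic energy in the gas phase, the change from B3LYP-D3(BJ)/def2-SVP to B3LYP/def2-SVP//B3LYP-D3(BJ)/def2-SVP raises the barrier, counted from the minimum at the reactant end of the path, by 1.1 kcal/mol. Next comes a level with another basis set: in electronic energy in the gas phase, the change from B3LYP-D3(BJ)/def2-SVP to M06-2X/def2-TZVP//B3LYP-D3(BJ)/def2-SVP raises the barrier, counted from the minimum at the reactant end of the path, by 7.7 kcal/mol. For the third level, in electronic energy in the gas phase, the change from B3LYP-D3(BJ)/def2-SVP to ωB97M-V/def2-TZVP//B3LYP-D3(BJ)/def2-SVP raises the barrier, counted from the minimum at the reactant end of the path, by 9.8 kcal/mol.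

Now the barriers themselves, in the same order: keeping the structures of the saddle point and of the minima on both sides as B3LYP-D3(BJ)/def2-SVP gave them, the barrier in electronic energy above the minimum at the reactant end of the path in the gas phase is 48.3 kcal/mol at B3LYP-D3(BJ)/def2-SVP, 49.4 kcal/mol at B3LYP/def2-SVP, 55.9 kcal/mol at M06-2X/def2-TZVP and 58.0 kcal/mol at ωB97M-V/def2-TZVP.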